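Look first at what sits around the reacting atoms in `CS(=O)(=O)[CH-:6][N+:3](C)(C)[CH2:4][CH:9]=[CH2:2]`. C6 carries the formal negative charge and is bonded on one side to the methylsulfonyl group, on the other to N3. N3 carries the formal positive charge, two methyl groups and the allyl chain, which runs from C4 through C9 to the unsubstituted end C2. What has to happen to reach `CS(=O)(=O)[C@H:6]([CH2:2][CH:9]=[CH2:4])[N:3](C)C`? C2-C6 forms and C4-N3 breaks. C9-C4 rises to a double bond and C2-C9 drops to a single bond. The reacting atoms form a ring of five atoms at the transition state.

How high would you put the climb with nothing but these drawings? The forecaster reasoned that the sulfonyl group spreads out the negative charge on C6 and makes the ylide a comfortable minimum. It reasoned that this should push the barrier up and make the step less downhill. The forecaster argued that turning a charge-separated species into a neutral amine should release much energy. It expected easy approach to the bare allyl end, and it expected the ring to be reached readily since C6 and C4 hang on the same nitrogen.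

Now you need a convention: barriers are counted from the reactant at its lowest located minimum; unless something else is named they are given in electronic energy, in the gas phase, at ωB97M-V/def2-TZVP//B3LYP-D3(BJ)/def2-SVP. The saddle point then stands at a barrier of 15.6 kcal/mol in electronic energy above the reactant at its lowest located minimum at ωB97M-V/def2-TZVP//B3LYP-D3(BJ)/def2-SVP in the gas phase. On the climb, the blind forecast of 20.0 kcal/mol for the barrier in electronic energy above the reactant at its lowest located minimum at ωB97M-V/def2-TZVP//B3LYP-D3(BJ)/def2-SVP in the gas phase was 4.4 kcal/mol too high. The blind forecast of -35.0 kcal/mol for the reaction energy in electronic energy between the separate, relaxed molecules of the two sides at ωB97M-V/def2-TZVP//B3LYP-D3(BJ)/def2-SVP in the gas phase was 7.2 kcal/mol too high.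

What else can the same saddle point be quoted as? Start with the vibrations: going from electronic energy to electronic energy with zero-point energy at B3LYP-D3(BJ)/def2-SVP in the gas phase lowers the barrier, counted from the reactant at its lowest located minimum, by 1.8 kcal/mol. With the thermal terms, going from electronic energy to enthalpy at B3LYP-D3(BJ)/def2-SVP in the gas phase lowers the barrier, counted from the reactant at its lowest located minimum, by 1.7 kcal/mol. One step further you have a barrier of 14.0 kcal/mol in free energy (harmonic, 1 atm) above the reactant at its lowest located minimum at ωB97M-V/def2-TZVP//B3LYP-D3(BJ)/def2-SVP in the gas phase. Treat the low modes differently and you read a barrier of 13.8 kcal/mol in free energy (low modes after Grimme, 1 atm) above the reactant at its lowest located minimum at ωB97M-V/def2-TZVP//B3LYP-D3(BJ)/def2-SVP in the gas phase. The standard state of a free energy for a dissolved species is a fixed reference concentration of one mole per litre in place of a reference pressure. Quoted that way, you get a barrier of 14.0 kcal/mol in free energy (harmonic, 1 M) above the reactant at its lowest located minimum at ωB97M-V/def2-TZVP//B3LYP-D3(BJ)/def2-SVP in the gas phase.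

And if you keep the geometries and change the level? Side by side, the barrier in electronic energy above the reactant at its lowest located minimum in the gas phase, always with the saddle point and the minima on both sides as optimised at B3LYP-D3(BJ)/def2-SVP, comes to 10.5 kcal/mol at B3LYP-D3(BJ)/def2-SVP, 15.2 kcal/mol at M06-2X/6-31G(d), 14.3 kcal/mol at ωB97X-D/def2-TZVP and 15.6 kcal/mol at ωB97M-V/def2-TZVP. As shifts, set against B3LYP-D3(BJ)/def2-SVP, M06-2X/6-31G(d)//B3LYP-D3(BJ)/def2-SVP raises the barrier, counted from the reactant at its lowest located minimum, by 4.7 kcal/mol, both in electronic energy in the gas phase. Likewise, set against B3LYP-D3(BJ)/def2-SVP, ωB97X-D/def2-TZVP//B3LYP-D3(BJ)/def2-SVP raises the barrier, counted from the reactant at its lowest located minimum, by 3.8 kcal/mol, both in electronic energy in the gas phase.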